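Here is the problem as it is set. Acetic acid, `CC(=O)O`, meets `CN(N)N`, and the two give one molecule: `C[C:7](O)=[O:1].N[N:9](N)[CH3:5]>>C[C@@:7](O)([O:1][CH3:5])[N:9](N)N`. How high is the barrier, and where does the transition state stand between the two sides? The convention is this: what follows is electronic energy at B3LYP-D3/TZVP in the gas phase wherever nothing else is named, with each barrier counted from the separate reactants, each as the data set optimised it on its own. The RGD1 data set gives the energies, at B3LYP-D3/TZVP; ours, on the set's geometries, are the bond orders and charges, at B3LYP-D3(BJ)/def2-SVP; the set assigned the saddle point to this reaction with a trained classifier, and it reports no path followed from it at a DFT level.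

Now to the solution, and you begin with the drawings. In the reactants C7 is the carbonyl carbon of the acid, doubly bonded to O1. N9 carries two amino groups and the methyl carbon C5. In the product C7 has four single bonds: to a methyl group, to a hydroxyl group, to O1 and to N9. O1 now carries C5. Which bonds must change? N9-C7 forms, C5-O1 forms, C5-N9 breaks, and C7-O1 drops to a single bond. Count the reacting atoms: C7, O1, C5 and N9, a ring of four.

What would you say about the barrier with nothing but these drawings? The forecaster reasoned that a methyl carbon handed between two heteroatoms would want them in a line. It reasoned that a ring of four would force a tight angle at C5, so the transfer should be costly. The forecaster judged the carbonyl carbon to be only a middling target for attack. It thought the bond from the methyl group to nitrogen would be a fairly sturdy one to break. The forecaster thought the product would repay little of the cost, so it expected a high barrier.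

And the geometry? The forecaster thought that addition of nitrogen to the carbonyl carbon would be the easier part, so it expected that new bond to be close to its final length. The methyl transfer was expected to stand in the middle of its change.

How high is the climb, then? The calculation gives a 62.6 kcal/mol barrier in electronic energy at B3LYP-D3/TZVP in the gas phase (above the separate reactants, each as the data set optimised it on its own). On the barrier: the blind forecast of 52.0 kcal/mol for the barrier in electronic energy at B3LYP-D3/TZVP in the gas phase (above the separate reactants, each as the data set optimised it on its own) was 10.6 kcal/mol too low. Between the two sides the calculation gives a 0.8 kcal/mol reaction energy in electronic energy at B3LYP-D3/TZVP in the gas phase (between the molecules of the two sides, each as the data set optimised it on its own). For the way back it gives a 61.8 kcal/mol reverse barrier in electronic energy at B3LYP-D3/TZVP in the gas phase (above the product as the data set optimised it on its own).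

Next, look at the saddle point itself. The calculation finds lengths of 1.56 Å for N9-C7 and 2.12 Å for C5-O1 and 2.15 Å for C5-N9 at the transition state. On the new bond to nitrogen: the forecast of 1.62 Å for N9-C7 was 0.06 Å too long, which counts as a hit. On the new bond to oxygen: the forecast of 2.02 Å for C5-O1 was 0.10 Å too short, which counts as a hit.

How far has each bond changed? A word on the measure: bond orders are Wiberg bond orders in the IAO basis and charges are IAO charges, at B3LYP-D3(BJ)/def2-SVP on the data set's geometries. For the two forming bonds, the bond order of N9-C7 at the transition state, 0.79, is larger than that of C5-O1, 0.40. The breaking bond shows a C5-N9 bond order of 0.41 at the transition state, and the carbonyl bond shows a C7-O1 bond order of 1.21. As shares of the change, N9-C7 stands at 87% of its change in bond order, C5-O1 stands at 42% of its change in bond order, and C5-N9 stands at 60% of its change in bond order. Over all three, the three forming and breaking bonds have made 63% of their change in bond order on average. On where that places the saddle point: the transition state is late.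

In short: a barrier of 62.6 kcal/mol in electronic energy at B3LYP-D3/TZVP in the gas phase (above the separate reactants, each as the data set optimised it on its own); a late transition state. A second calculation, at the more reliable ωB97M-V/def2-TZVP//B3LYP-D3(BJ)/def2-SVP and with each molecule at its lowest located minimum, gives this step a forward barrier of 72.0 kcal/mol.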